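In the reactant `[CH3:3][CH2:7][S@:8](C)=[N:9]S(=O)(=O)CC(=O)OC`, S8 bears a methyl group, an ethyl group attached through its methylene carbon C7, and a double bond to N9. N9 carries a sulfonyl group, whose sulfur holds a methylene carbon that ends in a methyl ester. C3 is the terminal methyl carbon of the ethyl group, and H3 is one of its three hydrogens. Neither carbon of the ethyl group bears a substituent other than hydrogen. The reaction as drawn is `COC(=O)CS(=O)(=O)[N:9]=[S@@:8](C)[CH2:7][CH3:3]>>[CH2:3]=[CH2:7].COC(=O)CS(=O)(=O)[NH:9][S:8]C`. As drawn, from left to right, this step is a syn elimination of a sulfilimine over five centres, the nitrogen taking the beta hydrogen, giving an alkene and a sulfenamide. The reactant side holds one molecule, a sulfilimine drawn with a defined configuration at S8. The product side holds two molecules. The first, `[CH2:3]=[CH2:7]`, is ethene, and its two carbons are C3 and C7. The second, `COC(=O)CS(=O)(=O)[NH:9][S:8]C`, is the sulfenamide, with the former H3 now on N9 and S8 two-coordinate. One drawn sigma bond is new on the product side: H3-N9 forms. Two are gone: H3-C3 breaks, and C7-S8 breaks. The single bond C3-C7 rises to a double bond in ethene. The nitrogen-sulfur bond, drawn double in the sulfilimine, is drawn single in the sulfenamide. A single level serves throughout, B3LYP-D3(BJ)/def2-SVP in the gas phase, for geometries and harmonic frequencies too; in this class one molecule becomes two; for both reaction energies the reactant side's energy is taken off the product side's: a difference between the separate, relaxed molecules of the two sides; free energies are for ideal gases at 298.15 K, each species at 1 atm. This step has an electronic reaction energy of 2.9 kcal/mol; in free energy it stands at -11.0 kcal/mol: a correction of -13.9 kcal/mol. By itself the entropy term is -11.8 kcal/mol: each of the two products has translation and rotation of its own, where the one reactant had a single share; the rest of the correction, -2.1 kcal/mol, is zero-point energy and thermal enthalpy. Whatever the class, over 8,144 computed steps in which one molecule becomes two, the largest with 24 non-hydrogen atoms, the middle one of the corrections is -15.1 kcal/mol; four in five stay between -17.1 kcal/mol and -13.3 kcal/mol; without a class to go by, the estimate is the electronic reaction energy less 15.1 kcal/mol, give or take 2.0 kcal/mol. The margin is too narrow for some kinds of splitting, though, which take off about 18 kcal/mol. The 39 steps counted for this class have their median correction at -14.2 kcal/mol, and four in five of the corrections lie between -15.4 kcal/mol and -13.5 kcal/mol; this step lies inside that range. To estimate the reaction energy in free energy of a further step of this class, take 14.2 kcal/mol off its electronic reaction energy and allow 1.2 kcal/mol (how far that range reaches from its median); the two margins come from how far the corrections scatter; the error of the level itself is in neither. On this step the coarser rule gives -12.2 kcal/mol against -11.0 kcal/mol computed: 1.2 kcal/mol apart, inside the coarser rule's margin of 2.0 kcal/mol. The class's rule yields 2.9 kcal/mol less 14.2 kcal/mol, that is -11.3 kcal/mol, and leaves 0.3 kcal/mol to the computed -11.0 kcal/mol: inside the class's margin of 1.2 kcal/mol; on this step the class's rule is the closer of the two.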